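A: Start with what the forecaster could see. It had the drawn structures, the list of bonds that change, the method and the medium. It had no energy, no length and no bond order from the calculation.

B: And the structures themselves?

A: The reactant is `NC(=O)CCCO`, a chain with a primary amide group at one end and a hydroxyl group at the other. The products are `[H][H]` and `NC(=O)CCC=O`. With labels the step reads `NC(=O)CC[CH2:6][OH:8]>>[H][H].NC(=O)CC[CH:6]=[O:8]`.

B: So which bonds are involved?

A: C6-H6 breaks and O8-H8 breaks. H6-H8 forms. The reacting atoms C6, H6, H8 and O8 close a ring of four atoms at the transition state.

B: The amide group is two methylene groups away from C6. What did the forecaster make of it?

A: The forecaster judged that the amide group could not help the reacting centre. It reasoned that the case should behave like a plain primary alcohol giving up its two hydrogen atoms.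

B: How did it get from there to a barrier?

A: The forecaster argued that the four-membered arrangement should be costly, since the orbital phases were thought to be poorly suited to one another. It also pictured the two hydrogen atoms pushed close while each was still partly bound to its old partner. A very high barrier was therefore expected.

B: And the look of the transition state?

A: The forecaster expected a late one. It reasoned that the carbon-hydrogen bond should be stretched well past its resting length. The new bond between the hydrogen atoms should already be close to its final length.

B: Now the calculation. Geometry before energy, please.

A: For C6-H6, the optimised path starts with C6-H6 measuring 1.11 Å at the reactant end of the path and reaches C6-H6 measuring 1.45 Å at the transition state. On this length, the forecast of 1.55 Å for C6-H6 came out 0.10 Å too long, which counts as a hit.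

B: And the new bond?

A: The saddle point has H6-H8 measuring 0.99 Å, against H6-H8 measuring 0.76 Å at the product end of the path. The blind forecast of 0.95 Å for H6-H8 at the transition state came out 0.04 Å too short, which counts as a hit.

B: What about the hydroxyl bond?

A: The computed structures show O8-H8 measuring 0.97 Å at the reactant end of the path and O8-H8 measuring 1.40 Å at the transition state.

B: Is it a true saddle point, and what moves in it?

A: The frequency analysis yields a single imaginary frequency of 2094i cm-1. In that motion, of the stretching of the three forming and breaking bonds in the imaginary mode, O8-H8 makes up 45%, and of the stretching of the three forming and breaking bonds in the imaginary mode, H6-H8 makes up 39%.

B: How high is the climb? State the convention beforehand.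

A: The convention: barriers are counted from the minimum at the reactant end of the path; unless something else is named they are given in electronic energy, in the gas phase, at M06-2X/def2-TZVP//B3LYP-D3(BJ)/def2-SVP. The calculation finds an 88.6 kcal/mol barrier in electronic energy above the minimum at the reactant end of the path at M06-2X/def2-TZVP//B3LYP-D3(BJ)/def2-SVP in the gas phase. As to that height, the blind forecast of 84.0 kcal/mol for the barrier in electronic energy above the minimum at the reactant end of the path at M06-2X/def2-TZVP//B3LYP-D3(BJ)/def2-SVP in the gas phase came out 4.6 kcal/mol too low.

B: Where does the path end in energy?

A: The two ends are separated by a reaction energy in electronic energy between the minima at the two ends of the path at M06-2X/def2-TZVP//B3LYP-D3(BJ)/def2-SVP in the gas phase that comes to 21.3 kcal/mol, and the path has a single stage.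

B: How far have the bonds come at the top? Say what your measures are.

A: A note on the measures: charges are IAO charges and bond orders are Wiberg bond orders in the IAO basis, at B3LYP-D3(BJ)/def2-SVP. By these measures, O8-H8 has made 81% of its change in bond order at the transition state, and C6-H6 has made 58% of its change in bond order.

B: And the bond between the hydrogen atoms?

A: There, H6-H8 has made 28% of its change in bond order. Over the whole set, the three forming and breaking bonds have made 56% of their change in bond order on average.

B: Then where on the path does the transition state lie?

A: Regarding its position, the blind forecast that the transition state would be late does not hold: the transition state is central.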